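What sits on the reacting atoms as drawn? The step is `C[CH2:3]C[CH:2]=[O:5].C=[CH:8][NH2:4]>>C=[CH:8][CH:3](C)C[CH:2]([OH:5])[NH2:4]`. In the aldehyde `C[CH2:3]C[CH:2]=[O:5]`, C2 is the carbonyl carbon, bonded to O5 and to a methylene carbon. That methylene carbon links C2 to C3, which carries a methyl group and the hydrogen H3. In `C=[CH:8][NH2:4]`, C8 carries the amino nitrogen N4 and a double bond to a methylene end. In `C=[CH:8][CH:3](C)C[CH:2]([NH2:4])[OH:5]`, C2 holds N4 and O5, O5 holds the former H3, and C3 holds C8, which keeps its double bond to the methylene end.

What must change? Three bonds form: C3-C8, O5-H3 and C2-N4. Two break, C3-H3 and N4-C8, and C2-O5 drops to a single bond. So the amino group passes from C8 to C2, and H3 passes from C3 to O5. At the transition state the reacting atoms form a ring of six atoms.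

What could be said from these structures alone? The forecaster thought that nothing in them would make this step easy. It expected a barrier of the order seen for forbidden-type concerted shifts, above ordinary cycloadditions. The forecaster reasoned, mistakenly, that the nitrogen pushed electron density toward C8; in this enamine it is the methylene end that the nitrogen makes nucleophilic. On the forecaster's premise, C8 meeting C3 should be the one part with genuine impetus. So C3-C8 should develop first, and the shift of H3 to O5 and the migration of nitrogen should come once C3 was drawn in. The forecaster reasoned that much reorganization would remain after the carbon-carbon contact. The saddle point should then sit late, close to the product geometry. It concluded that the path would run in two stages through one transition state, with a distinct second phase behind the saddle point.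

Two definitions must be fixed before any of this can be tested. Unless something else is named, an energy here is an electronic energy at B3LYP-D3(BJ)/def2-SVP in the gas phase, and a barrier is counted from the complex of the two partners. In the same way, by bond order is meant the Wiberg bond order in the IAO basis, by charge the IAO charge.

Where do the atoms stand on the reactant side of the path? In the calculation, at 2% of the stretch of the path in which the bonds change the electronic energy at B3LYP-D3(BJ)/def2-SVP in the gas phase is 17.9 kcal/mol above the complex of the two partners, with C3-C8 at 2.94 Å (bond order 0.01), O5-H3 at 2.25 Å (0.01), C2-N4 at 2.08 Å (0.21), C3-H3 at 1.09 Å (0.93), N4-C8 at 1.40 Å (1.10).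

Where does the top of the climb lie? The transition state lies at 45% of the stretch of the path in which the bonds change. What has to be inspected there is H3, which must pass from C3 to O5, and the contact C3-C8. The computed path has it that at 45% of the stretch of the path in which the bonds change the electronic energy at B3LYP-D3(BJ)/def2-SVP in the gas phase is 81.3 kcal/mol above the complex of the two partners, with C3-C8 at 2.50 Å (bond order 0.27), O5-H3 at 1.00 Å (0.75), C2-N4 at 1.55 Å (0.83), C3-H3 at 2.02 Å (0.09), N4-C8 at 1.49 Å (0.93). At 45% of that stretch the path is not yet at its end: the energy there lies 83.4 kcal/mol above the minimum at the product end of the path. The step has a -2.1 kcal/mol reaction energy in electronic energy between the minima at the two ends of the path at B3LYP-D3(BJ)/def2-SVP in the gas phase.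

How high is the top of the climb, and does a second level of theory move it? The climb comes out as an 81.3 kcal/mol barrier in electronic energy above the complex of the two partners at B3LYP-D3(BJ)/def2-SVP in the gas phase. Beside it stands an 83.4 kcal/mol barrier in electronic energy above the complex of the two partners at ωB97M-V/def2-TZVP//B3LYP-D3(BJ)/def2-SVP in the gas phase. On the height of the barrier, the blind forecast of 65.0 kcal/mol for the barrier in electronic energy above the complex of the two partners at B3LYP-D3(BJ)/def2-SVP in the gas phase lies 16.3 kcal/mol under the calculated value.

At what point on the path is each bond half changed? Take the bonds to nitrogen and carbon next. C2-N4 is half changed at 19% of the stretch of the path in which the bonds change, and C3-C8 is half changed at 64% of that stretch. Then N4-C8 is half changed at 85% of that stretch.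

What about the hydrogen that moves? O5-H3 is half changed at 28% of that stretch, and C3-H3 is half changed at 28% of that stretch. Along the path C3-H3 and O5-H3 change together. The blind forecast that C3-C8 would change before O5-H3 along the path does not hold: along the path O5-H3 changes before C3-C8. Regarding the form of the path, the forecast that the path would run in two stages does not hold: along the path the bonds change in one stage.

How do the bonds compare at the saddle point itself? O5-H3 is further along than C3-C8 at the transition state, and at the transition state, C2-N4 is further along than N4-C8. The blind forecast that the transition state would be late holds: judged by how far the bond changes have come, the transition state is late.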